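Start with the drawing: `C[SiH:1](C)[CH2:3]/[CH:6]=[CH:8]/c1ccc(Br)cc1>>C[SiH:1](C)[C@@H:8](c1ccc(Br)cc1)[CH:6]=[CH2:3]`. On the left, Si1 carries two methyl groups and a hydrogen, and its fourth bond goes to C3, a methylene carbon. C3 is joined to C6, and C6 is the inner carbon of a trans double bond. The other alkene carbon, C8, bears one hydrogen and a six-membered benzene ring with bromine para to the chain. So this is an allylsilane whose alkene sits directly on the aryl ring, and the silicon stands at the end of the three-carbon chain away from that ring.

On the right the same atoms are connected differently. Si1 now sits on C8, the carbon attached to the ring. That carbon carries four different groups: hydrogen, the bromophenyl ring, the silyl group and C6. It is a stereocentre, and the product is drawn as one definite configuration. The double bond now lies between C6 and C3, so the chain ends in a vinyl group with C3 as its methylene end.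

Nothing else changes in the drawing. The two methyl groups and the hydrogen stay on silicon, the bromine stays on the ring, and the ring itself is untouched. No hydrogen changes its carbon. As a bench chemist I read this as the silyl group passing from one end of the allyl unit to the other, with the double bond shifting the opposite way. One bond to silicon forms and one bond to silicon breaks. How high is the barrier for that shift?

Energies are electronic, at B3LYP-D3(BJ)/def2-SVP; the barrier is counted from the minimum at the reactant end of the path; each number in a solvent rests on single points at the gas-phase geometries and is set against the gas phase; 0.5 kcal/mol or less counts as about the same. For the passage of silicon from C3 to C8, the calculation finds a barrier of 47.5 kcal/mol in the gas phase. In acetonitrile the conductor-like model lowers the barrier by 1.4 kcal/mol and SMD lowers it by 1.2 kcal/mol. In toluene the conductor-like model lowers the barrier by 0.7 kcal/mol and SMD lowers it by 0.1 kcal/mol: the second counts as about the same as in the gas phase. Of the two solvents in the conductor-like model, acetonitrile gives the lower barrier, by 0.7 kcal/mol. The charges are IAO charges. The labelled atoms are the silicon Si1 and the three chain carbons C3, C6 and C8: at them Si1-C8 forms, Si1-C3 breaks, C3-C6 rises to a double bond and C6-C8 drops to a single bond. At the transition state the labelled atoms bear 0.17 e more charge, signs aside, than at the reactant end of the path. In every 100 steps computed alike whose labelled atoms bear over 0.10 e more charge, signs aside, at the transition state, acetonitrile in the conductor-like model lowers the barrier in 62, raises it in 17 and leaves it about the same in 21: this step belongs to the 62 with the lower barrier; in SMD acetonitrile lowers this step's barrier.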